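On seeing the two structures, the forecaster thought of a cycloaddition in which the five-membered oxygen ring supplies four carbon atoms and the nitro-substituted alkene supplies two. The forecaster reasoned that the cyano group would leave the ring poor in electrons, and it reasoned that the nitro group would do the same to the alkene. To the forecaster this pairing was a mismatch, so the barrier was expected to be raised. The forecaster argued that the ring would give up its cyclic stabilisation on the way to the bicyclic adduct, and that this should add further cost. It reasoned that bringing two molecules together should carry an entropy penalty as well. For the geometry, the forecaster pictured the unsubstituted methylene end of the alkene as the easier site of attack. The forecaster judged that the other alkene carbon would be harder to approach, since it carries both a methyl group and a nitro group and should become quaternary. One new bond was therefore expected to be the shorter at the saddle point, and the bond to the substituted carbon was expected to remain the longer. The forecaster concluded that the reaction would be unfavourable in energy, so the transition state should lie late.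

The structures themselves fix the bookkeeping. In the labelled reaction `N#C[c:8]1[cH:5][cH:1]o[cH:7]1.C[C:6]([N+](=O)[O-])=[CH2:2]>>C[C@:6]1([N+](=O)[O-])[C@H:7]2O[C@H:1]([CH:5]=[C:8]2C#N)[CH2:2]1`, partner A is `N#C[c:8]1[cH:5][cH:1]o[cH:7]1`, which bears C1, C5, C7 and C8, and partner B is `[CH2:2]=[C:6](C)[N+](=O)[O-]`, which bears C2 and C6. C1-C2 forms and C7-C6 forms. Within the ring, C5-C8 rises to a double bond, while C1-C5 drops to a single bond and C8-C7 drops to a single bond. In the alkene, C2-C6 drops to a single bond. The reacting atoms form a ring of six atoms at the transition state, which is exo, and the path runs in one stage.

The geometry of the saddle point comes next. The optimised structure has C1-C2 at 2.00 Å at the transition state. For this bond, the forecast of 2.20 Å for C1-C2 came out 0.20 Å too long. The second contact, the one to the carbon bearing the methyl and nitro groups, appears as C7-C6 at 2.25 Å. The forecast of 2.62 Å for C7-C6 came out 0.37 Å too long. At the other end of the path the calculation finds C1-C2 at 1.56 Å at the product end of the path and C7-C6 at 1.57 Å.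

How far have the bonds come by then? A word on the measure is needed: the bond orders are of Wiberg's kind, in the IAO basis, at B3LYP-D3(BJ)/def2-SVP. By that measure C1-C2 stands at 53% of its change in bond order at the transition state, and C7-C6 stands at 36% of its change in bond order. Across the pair, on average the two forming bonds stand at 45% of their change in bond order. Concerning the place of the saddle point on the path, the blind forecast that the transition state would be late does not hold: this is a central transition state.

What remains is the height of the climb and what it is made of. As a convention, energies are given in free energy (low modes after Grimme, 1 atm) at ωB97X-D/def2-TZVP//B3LYP-D3(BJ)/def2-SVP in the gas phase, unless something else is named, and a barrier is counted from the separated molecules. A split of the electronic barrier into the cost of deforming each molecule and the return from their contact is available: the 22.0 kcal/mol of electronic energy to distort partner A, the 15.3 kcal/mol of electronic energy to distort partner B and the electronic interaction energy of -20.5 kcal/mol between them add up to the barrier of 16.8 kcal/mol in electronic energy above the separated molecules at B3LYP-D3(BJ)/def2-SVP in the gas phase. The frontier orbitals of the two molecules give a gap of 4.7 eV from the HOMO of partner A to the LUMO of partner B at B3LYP-D3(BJ)/def2-SVP, against a gap of 6.9 eV from the HOMO of partner B to the LUMO of partner A at B3LYP-D3(BJ)/def2-SVP. For the overall balance, the computed result is a reaction energy of 6.1 kcal/mol in free energy (low modes after Grimme, 1 atm) between the separate, relaxed molecules of the two sides at ωB97X-D/def2-TZVP//B3LYP-D3(BJ)/def2-SVP in the gas phase. The calculation then yields a barrier in free energy (low modes after Grimme, 1 atm) above the separated molecules at ωB97X-D/def2-TZVP//B3LYP-D3(BJ)/def2-SVP in the gas phase that comes to 38.2 kcal/mol. On this quantity, the blind forecast of 28.0 kcal/mol for the barrier in free energy (low modes after Grimme, 1 atm) above the separated molecules at ωB97X-D/def2-TZVP//B3LYP-D3(BJ)/def2-SVP in the gas phase came out 10.2 kcal/mol too low.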